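`CC(C)(C)[C:8]#[N+:1][CH2-:2].CCO[C:7]#[CH:5]`

Notes to self, straight from the drawing. A tert-butyl group sits on C8, at one end of the three-atom chain C8, N1, C2. N1 in the middle carries a formal plus charge, and C2 at the other end is a methylene carbon with a formal minus charge. On the alkyne, an ethoxy group sits on C7 and one hydrogen on C5. The whole step as drawn: `CC(C)(C)[C:8]#[N+:1][CH2-:2].CCO[C:7]#[CH:5]>>CCO[C:7]1=[CH:5][CH2:2][N:1]=[C:8]1C(C)(C)C`. The step drawn here, read from left to right, is a 1,3-dipolar cycloaddition of a nitrile ylide to an alkyne. The left side holds two separate molecules, the nitrile ylide `[CH2-:2][N+:1]#[C:8]C(C)(C)C` and ethoxyacetylene `[CH:5]#[C:7]OCC`. The right side holds one molecule, `CCO[C:7]1=[CH:5][CH2:2][N:1]=[C:8]1C(C)(C)C`, a five-membered ring with one nitrogen in it. Two bonds are new on the product side: C8-C7 joins the tert-butyl carbon end of the ylide to the ethoxy-bearing alkyne carbon, and C2-C5 joins the methylene end to the alkyne carbon that bears the hydrogen. No bond breaks outright in the drawing. The C7-C5 triple bond of the alkyne is a double bond in the ring. The carbon-nitrogen triple bond of the ylide is also a double bond in the ring, and the product carries no formal charges. Reaction energies are differences between the separate, relaxed molecules of the two sides; electronic energies in the gas phase are used throughout; only the level of the energy changes: the geometries are those of B3LYP-D3(BJ)/def2-SVP. This step's reaction energy is -100.8 kcal/mol at M06-2X/def2-TZVP and -106.5 kcal/mol at ωB97M-V/def2-TZVP; the shift is -5.7 kcal/mol. Within the class, over 296 counted steps, shifts run from -5.7 kcal/mol to -4.2 kcal/mol in eight cases of ten, with a median of -4.8 kcal/mol; this step, one of those counted, lies at the lower end of that span. As to a further step of the class, take 4.8 kcal/mol off its reaction energy at M06-2X/def2-TZVP to estimate the one at ωB97M-V/def2-TZVP, give or take 0.9 kcal/mol (how far the span above reaches from its median); that margin is on the change of level alone. On this step: -100.8 kcal/mol less 4.8 kcal/mol gives -105.6 kcal/mol, against -106.5 kcal/mol at ωB97M-V/def2-TZVP; the difference, 0.9 kcal/mol, is inside the margin.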